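Student: What can I read off this step from its structures alone?

Tutor: In `C[SiH:9](C)[O:3]/[CH:7]=[CH:2]\[CH:8]=[N:4]\c1ccoc1>>C[SiH:9](C)[N:4](c1ccoc1)/[CH:8]=[CH:2]\[CH:7]=[O:3]`, the silicon atom Si9 carries two methyl groups and one hydrogen, and the nitrogen atom N4 carries a furan ring. As drawn, from left to right, this step is a 1,5-shift of a silyl group from oxygen to nitrogen.

The left side, `C[SiH:9](C)[O:3]/[CH:7]=[CH:2]\[CH:8]=[N:4]\c1ccoc1`, is an open chain that joins a silyl enol ether to an imine. O3 is bonded to Si9 and to C7. C7 is joined to C2 by a double bond, C2 to C8 by a single bond, and C8 to N4 by a double bond. C7, C2 and C8 each bear one hydrogen. The furan ring has five atoms and is attached through a carbon that has no bond to the ring oxygen.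

The right side, `C[SiH:9](C)[N:4](/[CH:8]=[CH:2]\[CH:7]=[O:3])c1ccoc1`, is an aldehyde with its carbonyl carbon at C7 and a nitrogen at the other end of its chain. N4 bears three groups on this side: Si9, the furan ring and C8. O3 is bonded to C7 alone.

Reading across the arrow, N4-Si9 forms as the new bond to silicon, and O3-Si9 breaks. C7-O3 rises to a double bond, and C8-C2 rises to a double bond. C2-C7 drops to a single bond, and N4-C8 drops to a single bond.

Only the level of the energy changes: the geometries are those of B3LYP-D3(BJ)/def2-SVP; electronic energies in the gas phase are used throughout; reaction energies are differences between the reactant and the product, each at its lowest located minimum. The reaction energy of this step is 4.3 kcal/mol at M06-2X/def2-TZVP, 2.4 kcal/mol at ωB97M-V/def2-TZVP: the reaction energy shifts by -1.9 kcal/mol. In this class, with 66 steps counted, the median shift is -1.4 kcal/mol and eight of ten fall between -2.1 kcal/mol and -0.7 kcal/mol; among those counted, this step lies inside that span. For a further step in this class, take 1.4 kcal/mol off its reaction energy at M06-2X/def2-TZVP to estimate the one at ωB97M-V/def2-TZVP, allowing 0.7 kcal/mol, as far as that span reaches from the median; the margin is on the shift between the two levels alone, not on how accurate either level is. Applied to this step, the rule turns 4.3 kcal/mol into 2.9 kcal/mol (less 1.4 kcal/mol); the value computed at ωB97M-V/def2-TZVP is 2.4 kcal/mol; 0.5 kcal/mol apart, inside the margin.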